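Let us put the first member on the board: `[CH3:8][OH:7].CC(C)(c1ccccc1F)[CH:5]=[O:3]>>[CH2:8]=[O:7].CC(C)(c1ccccc1F)[CH2:5][OH:3]`. We read the groups off the drawing. C5 is the aldehyde carbon of `CC(C)([CH:5]=[O:3])c1ccccc1F`: it bears O3 and one hydrogen, and its neighbour is a quaternary carbon with two methyl groups and a 2-fluorophenyl ring. On the other side stands methanol, `[CH3:8][OH:7]`, with H8 on C8 and H7 on O7. As drawn, H8-C8 and O7-H7 break, while H8-C5 and H7-O3 form, C8-O7 rises to a double bond and C5-O3 drops to a single bond.

Now we make the one change: the ring becomes 2-pyridyl, and the aldehyde becomes `CC(C)([CH:5]=[O:3])c1ccccn1`. The ring sits on the quaternary carbon beside C5, and none of its atoms gains or loses a bond.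

What should this do to the barrier? The forecaster reasoned that the 2-fluorophenyl ring would pull chiefly through its fluorine, and that the ring nitrogen would pull density from every ring carbon. It reasoned that this would make C5 somewhat more electrophilic in the 2-pyridyl member. It reasoned that the nitrogen lone pair could also offer weak electrostatic stabilisation to the cyclic transition state, and it thought the fluorine would do this much less well. The forecaster expected the 2-pyridyl member to have the lower barrier, with a small gap because the ring would be remote from C5 and O3.

Energies are given in electronic energy at ωB97M-V/def2-TZVP//B3LYP-D3(BJ)/def2-SVP in the gas phase, unless something else is named, and a barrier is counted from the separated molecules. The blind forecast that the 2-pyridyl member would have the lower barrier holds: the barrier in electronic energy above the separated molecules at ωB97M-V/def2-TZVP//B3LYP-D3(BJ)/def2-SVP in the gas phase for the 2-pyridyl member, 28.7 kcal/mol, is lower than that for the 2-fluorophenyl member, 30.9 kcal/mol. As to the size of the gap, the blind forecast of 1.5 kcal/mol for the gap by which the 2-pyridyl member would lie below the other, both barriers taken in electronic energy above the separated molecules at ωB97M-V/def2-TZVP//B3LYP-D3(BJ)/def2-SVP in the gas phase, came out 0.7 kcal/mol too small, which counts as a hit. In the calculation, the barrier in electronic energy above the separated molecules at ωB97M-V/def2-TZVP//B3LYP-D3(BJ)/def2-SVP in the gas phase of the 2-fluorophenyl member lies 2.2 kcal/mol above that of the 2-pyridyl member.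

Now we turn to the two transition states. The charges are IAO charges and the bond orders are of Wiberg's kind, in the IAO basis, at B3LYP-D3(BJ)/def2-SVP. The atom to watch is H8, on its way from C8 to C5. The calculation has 0.09 e on H8 at the transition state of the 2-fluorophenyl member and 0.11 e on H8 at the transition state of the 2-pyridyl member. Going through the four bonds, at the transition state of the 2-fluorophenyl member, H8-C5, H7-O3, H8-C8 and O7-H7 are about equally far along, and at the transition state of the 2-pyridyl member, H8-C5, H7-O3, H8-C8 and O7-H7 are about equally far along. On the position along the path, the transition state is central in both members. For the rest of the transition state, the two members are about the same in the mean share of their change in bond order that the four forming and breaking bonds have made, the charge on C8, the charge on O7, the charge on H7, the charge on C5, the charge on O3 and the synchronicity, all at the transition state.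

At the end of the step we find formaldehyde, `C=O`, with the alcohol `CC(C)(CO)c1ccccc1F` or `CC(C)(CO)c1ccccn1`. Comparing the two ends, the reaction energy in electronic energy between the separate, relaxed molecules of the two sides at ωB97M-V/def2-TZVP//B3LYP-D3(BJ)/def2-SVP in the gas phase for the 2-pyridyl member, 2.4 kcal/mol, and that for the 2-fluorophenyl member, 3.3 kcal/mol, are about the same. We close with the barriers at the level of the geometries: the barrier in electronic energy above the separated molecules at B3LYP-D3(BJ)/def2-SVP in the gas phase for the 2-pyridyl member, 19.7 kcal/mol, is lower than that for the 2-fluorophenyl member, 22.0 kcal/mol.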